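Two bonds have to be made in `C[C:1]1=[CH:2][CH:8]=[CH:3]C1.FC[CH:5]=[O:7]>>C[C@@:1]12C[C@@H:3]([CH:8]=[CH:2]1)[C@H:5](CF)[O:7]2`: C3-C5 and C1-O7. None has to break outright. C5-O7 drops to a single bond. C2-C1 and C3-C8 each drop to a single bond, and C8-C2 rises to a double bond. I check the atoms. C1 carries the methyl group. C3 is joined to C1 through the ring methylene. C5 carries the fluoromethyl group. The five-membered ring of the left side stays, and a second five-membered ring closes through C1, O7, C5, C3 and that methylene. As drawn, from left to right, this step is a hetero-Diels-Alder reaction of a diene with a heterodienophile.

At the saddle point the reacting atoms form a ring of six atoms, and the shape is exo. I work with one set of geometries: the saddle point and the minima on both sides were optimised at B3LYP-D3(BJ)/def2-SVP. Every other level here is a single point on those geometries.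

Two questions stand open. How high is the barrier? How far does its number differ from one level to the next?

I need an energy now. The setting, unless another is named: electronic energy, B3LYP-D3(BJ)/def2-SVP, the gas phase, with a barrier measured from the separated molecules. My list starts with a barrier that comes to 10.7 kcal/mol in electronic energy above the separated molecules at B3LYP-D3(BJ)/def2-SVP in the gas phase. For the whole step I write down a reaction energy of -14.5 kcal/mol in electronic energy between the separate, relaxed molecules of the two sides at B3LYP-D3(BJ)/def2-SVP in the gas phase.

What do the same geometries give at another level? The next single point gives a barrier that comes to 17.7 kcal/mol in electronic energy above the separated molecules at B3LYP/def2-SVP//B3LYP-D3(BJ)/def2-SVP in the gas phase. The whole step comes out with a reaction energy of -7.8 kcal/mol in electronic energy between the separate, relaxed molecules of the two sides at B3LYP/def2-SVP//B3LYP-D3(BJ)/def2-SVP in the gas phase. From B3LYP-D3(BJ)/def2-SVP to B3LYP/def2-SVP//B3LYP-D3(BJ)/def2-SVP the barrier, counted from the separated molecules, rises by 7.0 kcal/mol; both barriers are in electronic energy in the gas phase.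

Next comes a single point with another basis set, and I note a barrier that comes to 16.8 kcal/mol in electronic energy above the separated molecules at B3LYP/6-31G(d)//B3LYP-D3(BJ)/def2-SVP in the gas phase. For the whole step I note a reaction energy of -8.2 kcal/mol in electronic energy between the separate, relaxed molecules of the two sides at B3LYP/6-31G(d)//B3LYP-D3(BJ)/def2-SVP in the gas phase. From B3LYP-D3(BJ)/def2-SVP to B3LYP/6-31G(d)//B3LYP-D3(BJ)/def2-SVP the barrier, counted from the separated molecules, rises by 6.1 kcal/mol; both barriers are in electronic energy in the gas phase.

Last comes a single point with another functional and another basis set, and it gives a barrier that comes to 15.6 kcal/mol in electronic energy above the separated molecules at M06-2X/def2-TZVP//B3LYP-D3(BJ)/def2-SVP in the gas phase. The whole step carries a reaction energy of -15.2 kcal/mol in electronic energy between the separate, relaxed molecules of the two sides at M06-2X/def2-TZVP//B3LYP-D3(BJ)/def2-SVP in the gas phase. From B3LYP-D3(BJ)/def2-SVP to M06-2X/def2-TZVP//B3LYP-D3(BJ)/def2-SVP the barrier, counted from the separated molecules, rises by 4.9 kcal/mol; both barriers are in electronic energy in the gas phase.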